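A: Look at the groups in `O=[c:3]1[o:5][n:4][c:9]([CH2:2]C2CCCC2)[o:7]1>>O=[C:3]=[O:5].C1CCC([CH2:2][N:4]=[C:9]=[O:7])C1`: C9 carries the methylene carbon C2 with its cyclopentyl ring, and C3 carries an exocyclic oxygen. The reactant holds a five-membered ring. In that ring, N4 and O7 flank C9, while O5 and O7 flank C3.

B: Which bonds must change?

A: C2-C9 breaks, N4-O5 breaks, C3-O7 breaks, and C2-N4 forms. C9-O7 rises to a double bond in the isocyanate, and O5-C3 rises to a double bond in carbon dioxide. So C2 ends on N4, and C3 leaves with O5 and its exocyclic oxygen. The step drawn here, read from left to right, is a loss of carbon dioxide from a dioxazolone to an isocyanate (the Lossen type).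

B: What would one expect from these structures?

A: The forecaster reasoned that a primary alkyl carbon would migrate less readily than a branched or aryl group. That should push the barrier up. It argued that the weak nitrogen-oxygen bond and carbon dioxide as the departing unit should keep the barrier out of the very high range. The forecaster judged that the reaction energy should be strongly negative. It reasoned that weak and ordinary single bonds would be traded for the strong double bonds of two small molecules.

B: So how high is the climb?

A: Unless something else is named, an energy here is an electronic energy at ωB97M-V/def2-TZVP on geometries from B3LYP-D3(BJ)/def2-SVP in the gas phase, and a barrier is counted from the minimum at the reactant end of the path. In the calculation, the saddle point carries a barrier of 42.1 kcal/mol in electronic energy above the minimum at the reactant end of the path at ωB97M-V/def2-TZVP//B3LYP-D3(BJ)/def2-SVP in the gas phase. For this climb, the blind forecast of 36.0 kcal/mol for the barrier in electronic energy above the minimum at the reactant end of the path at ωB97M-V/def2-TZVP//B3LYP-D3(BJ)/def2-SVP in the gas phase was 6.1 kcal/mol too low.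

B: What does the bare electronic energy leave out?

A: Zero-point energy is the vibrational energy that a molecule keeps even in its lowest state. With it, the calculation has a barrier of 38.9 kcal/mol in electronic energy with zero-point energy above the minimum at the reactant end of the path at ωB97M-V/def2-TZVP//B3LYP-D3(BJ)/def2-SVP in the gas phase. Enthalpy comes next, with a barrier of 39.5 kcal/mol in enthalpy above the minimum at the reactant end of the path at ωB97M-V/def2-TZVP//B3LYP-D3(BJ)/def2-SVP in the gas phase. Free energy then stands at a barrier of 38.2 kcal/mol in free energy (harmonic, 1 atm) above the minimum at the reactant end of the path at ωB97M-V/def2-TZVP//B3LYP-D3(BJ)/def2-SVP in the gas phase.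

B: And the low modes?

A: Their treatment gives a barrier of 38.3 kcal/mol in free energy (low modes after Grimme, 1 atm) above the minimum at the reactant end of the path at ωB97M-V/def2-TZVP//B3LYP-D3(BJ)/def2-SVP in the gas phase.

B: And the standard state?

A: The computed values are a barrier of 38.2 kcal/mol in free energy (harmonic, 1 M) above the minimum at the reactant end of the path at ωB97M-V/def2-TZVP//B3LYP-D3(BJ)/def2-SVP in the gas phase, beside a barrier of 38.3 kcal/mol in free energy (low modes after Grimme, 1 M) above the minimum at the reactant end of the path at ωB97M-V/def2-TZVP//B3LYP-D3(BJ)/def2-SVP in the gas phase.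

B: What happens on the same structures with other methods?

A: Keeping the structures of the saddle point and of the minima on both sides as B3LYP-D3(BJ)/def2-SVP gave them, the barrier in electronic energy above the minimum at the reactant end of the path in the gas phase is 38.3 kcal/mol at B3LYP-D3(BJ)/def2-SVP, 45.9 kcal/mol at M06-2X/def2-TZVP, 40.4 kcal/mol at ωB97X-D/6-311+G(d,p), 45.7 kcal/mol at ωB97X-D/def2-SVP and 42.1 kcal/mol at ωB97M-V/def2-TZVP.

B: Set against the level of the geometries?

A: In electronic energy in the gas phase, the change from B3LYP-D3(BJ)/def2-SVP to M06-2X/def2-TZVP//B3LYP-D3(BJ)/def2-SVP raises the barrier, counted from the minimum at the reactant end of the path, by 7.6 kcal/mol. Next, in electronic energy in the gas phase, the change from B3LYP-D3(BJ)/def2-SVP to ωB97X-D/def2-SVP//B3LYP-D3(BJ)/def2-SVP raises the barrier, counted from the minimum at the reactant end of the path, by 7.4 kcal/mol. Then, in electronic energy in the gas phase, the change from B3LYP-D3(BJ)/def2-SVP to ωB97X-D/6-311+G(d,p)//B3LYP-D3(BJ)/def2-SVP raises the barrier, counted from the minimum at the reactant end of the path, by 2.1 kcal/mol.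

B: Where does the step lead?

A: The calculation arrives at a -38.9 kcal/mol reaction energy in electronic energy between the minima at the two ends of the path at ωB97M-V/def2-TZVP//B3LYP-D3(BJ)/def2-SVP in the gas phase. The geometries' own method yields a -43.9 kcal/mol reaction energy in electronic energy between the minima at the two ends of the path at B3LYP-D3(BJ)/def2-SVP in the gas phase. The blind forecast of -60.0 kcal/mol for the reaction energy in electronic energy between the minima at the two ends of the path at ωB97M-V/def2-TZVP//B3LYP-D3(BJ)/def2-SVP in the gas phase was 21.1 kcal/mol too low.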